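`C1CC1[N+:6](=[CH2:2])[O-:9].C[C:1]([N+](=O)[O-])=[CH2:5]`

Which bonds between C1, C2, C5, N6 and O9 have to be made and broken in `C1CC1[N+:6](=[CH2:2])[O-:9].C[C:1]([N+](=O)[O-])=[CH2:5]>>C[C@:1]1([N+](=O)[O-])[O:9][N:6](C2CC2)[CH2:2][CH2:5]1`?

The step drawn here, read from left to right, is a 1,3-dipolar cycloaddition of a nitrone to an alkene.

Two bonds form, C2-C5 and O9-C1. Each joins an atom of the nitrone to an atom of the alkene. C2-N6 drops to a single bond, and C5-C1 drops to a single bond. No bond breaks as drawn. N6-O9 is drawn single on both sides of the arrow.

What does the nitrone bring? Its reacting atoms stand in a row: C2, N6 and O9. C2 is a methylene end with two hydrogens, double-bonded to N6. N6 carries the formal positive charge and has a cyclopropyl ring as its third substituent. O9 is bonded to N6 alone and carries the formal negative charge.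

What does the alkene bring? Its reacting atoms are C1 and C5. C5 is a methylene end with two hydrogens. C1 bears a methyl group and a nitro group, and no hydrogen. The nitro group keeps its drawn form on both sides of the arrow.

Which end meets which? As drawn, the methylene ends C2 and C5 meet, and O9 goes to C1, the carbon with the nitro group. The saddle point is exo, and there the reacting atoms form a ring of five atoms: C1, C5, C2, N6 and O9.

What is new in the product? A saturated ring of five atoms, an isoxazolidine, closed by the new bonds C2-C5 and O9-C1. C1 now bears O9, C5, the methyl group and the nitro group, and it is a stereocentre drawn with a defined configuration. N6 is neutral, with O9, C2 and the cyclopropyl ring around it.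

Gas phase, electronic energies, barriers from the complex of the two partners; the geometries come from B3LYP-D3(BJ)/def2-SVP.

From the separated molecules this step's barrier at B3LYP-D3(BJ)/def2-SVP reads 1.3 kcal/mol; they first bind to a complex 9.5 kcal/mol below them, and from that complex the barriers here are counted.

The depth of the complex is no sharp number here: in a double-zeta basis close partners borrow each other's basis functions, and that lowers both the complex and the transition state by a few kcal/mol against the separated molecules.

At B3LYP-D3(BJ)/def2-SVP this step's barrier is 10.8 kcal/mol, at B3LYP-D3(BJ)/def2-TZVP 12.9 kcal/mol: a move by +2.1 kcal/mol.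

Of its class 386 steps are computed alike: for them that move has a median of +2.5 kcal/mol, and eight of ten lie between +1.7 kcal/mol and +3.1 kcal/mol: this step lies inside that span.

The barrier at B3LYP-D3(BJ)/def2-SVP with the class's median added came within 0.8 kcal/mol of the barrier at B3LYP-D3(BJ)/def2-TZVP in eight of ten or more of these steps: allow for as much on a next step of the class.

This step's own sum, 13.3 kcal/mol, misses its barrier at B3LYP-D3(BJ)/def2-TZVP by 0.4 kcal/mol: within the allowance; with nothing added the two barriers lie 2.1 kcal/mol apart; this step is itself among the 386 steps counted.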